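`COC(OC)/[N:9]=[CH:5]/[CH:1]=[CH:7]\[O:2][SiH:8](C)C`

In the reactant, a dimethylsilyl group sits on O2, with one hydrogen and two methyl groups on Si8, and a dimethoxymethyl group sits on the imine nitrogen N9. The reaction as drawn is `COC(OC)/[N:9]=[CH:5]/[CH:1]=[CH:7]\[O:2][SiH:8](C)C>>COC(OC)[N:9](/[CH:5]=[CH:1]\[CH:7]=[O:2])[SiH:8](C)C`. The step drawn here, read from left to right, is a 1,5-shift of a silyl group from oxygen to nitrogen. The reacting atoms form an open chain of five, N9, C5, C1, C7 and O2, and C5, C1 and C7 each bear one hydrogen and no other substituent. Neither molecule carries a formal charge. At the silicon, O2-Si8 breaks and N9-Si8 forms. Along the chain, N9-C5 drops to a single bond, C5-C1 rises to a double bond, C1-C7 drops to a single bond and C7-O2 rises to a double bond. The product is an open-chain aldehyde with O2 as its carbonyl oxygen on C7, and N9 now bears the silicon and the dimethoxymethyl group as an amine nitrogen attached to the new alkene carbon C5. Barriers from the reactant at its lowest located minimum, in electronic energy, in the gas phase, on geometries optimised at B3LYP-D3(BJ)/def2-SVP. Between B3LYP/def2-SVP and B3LYP-D3(BJ)/def2-SVP this step's barrier moves by -2.0 kcal/mol: from 6.6 kcal/mol to 4.6 kcal/mol. The 64 steps of its class computed alike show -1.5 kcal/mol in the median for that change, eight of ten between -4.2 kcal/mol and -0.7 kcal/mol: this step lies inside that span. The class's median move, -1.5 kcal/mol, is smaller than the allowance, so it is the allowance that counts; what carries over to a next step computed alike is the barrier at B3LYP/def2-SVP plus the class's median, with an allowance of 2.7 kcal/mol, as an estimate of the barrier at B3LYP-D3(BJ)/def2-SVP: in the class itself that held for eight of ten or more of the steps. Two distances for this step: 2.0 kcal/mol between its barriers at B3LYP/def2-SVP and at B3LYP-D3(BJ)/def2-SVP as they stand, 0.5 kcal/mol once the median is added (5.1 kcal/mol): the latter is within the allowance. This step is itself among the 64 steps counted.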